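Let us begin with the bonds that change, read off the drawing: `C/[C:8](=[CH:5]/O)[C:1](C)(N)[CH:4]=O>>C/[C:8]([CH:5](O)[CH:4]=O)=[C:1](/C)N`. On the left we have an enol whose alkene is joined to a quaternary carbon bearing a methyl group, an amino group and a formyl group. On the right the formyl group sits on the carbinol carbon, next to an enamine. C4-C5 forms and C1-C4 breaks in the same step, and the reacting atoms make a ring of four atoms at the transition state.

Bond by bond, the Wiberg order (IAO basis, at B3LYP-D3(BJ)/def2-SVP) at the reactant end of the path, then at the transition state, then at the product end: C4-C5 0.02, 0.44, 0.96; C1-C4 0.95, 0.42, 0.02; C1-C8 0.94, 1.17, 1.67; C8-C5 1.73, 1.15, 0.97.

Over the bonds that form or break (C4-C5 and C1-C4), and not over those that only change their order, the synchronicity at the transition state comes to 0.88; at 1 all of them would have gone through the same share of their change in bond order.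

Again reactant end, transition state, product end of the path: the labelled atoms' IAO charges, at B3LYP-D3(BJ)/def2-SVP, in e: C4 0.27, 0.17, 0.24; C1 0.09, 0.09, 0.14; C8 -0.09, 0.04, -0.11; C5 0.07, 0.05, 0.06.

C8 is the methyl-bearing alkene carbon in the middle of our drawing, placed between the enol carbon and the quaternary carbon, and the formyl group passes across it without ever being bonded to it. For this atom the calculation shows that at the transition state C8 is more positive than at the reactant end of the path, by 0.13 e, and than at the product end, by 0.15 e.

Taken together, the labelled atoms bear less charge, whatever its sign, at the transition state than at either end of the path.

The Wiberg orders of an atom's own changing bonds, summed at the reactant end of the path, then at the transition state, then at the product end: C8 (C1-C8 and C8-C5): 2.67, 2.32, 2.64, with its lowest value at the transition state.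

Where a labelled carbon or hydrogen atom with two or more changing bonds is more positive at the transition state than at either end of the path, the sum of these bonds' orders is lowest at the transition state, by 0.10 or more against both ends, in 84 of every 100 such atoms in the steps computed for this set as this one was, neither lowest nor highest by that much in 15, and highest in 1; C8 belongs to the 84 with the lowest sum at the transition state.

For the formyl group's passage from the quaternary carbon to the enol carbon, the calculation gives a 55.9 kcal/mol barrier in electronic energy above the minimum at the reactant end of the path at ωB97M-V/def2-TZVP//B3LYP-D3(BJ)/def2-SVP in the gas phase.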